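Which bonds change, in what order, and how high is the barrier in the step `COC(=O)[C:8]1=[CH:2][C@@H:7]2C[C@H](C=O)[C@H:9]1[O:3][C:5]2=O>>COC(=O)[C:8]1=[CH:9][C@@H](C=O)C[CH:7]=[CH:2]1.O=[C:5]=[O:3]`?

C8 carries the methyl ester group and is double-bonded to C2. C9 stands next to C8 and carries the ring oxygen O3. O3 is joined to the carbonyl carbon C5, and C5 is joined to C7, which stands next to C2. The lactone bridge O3-C5 therefore spans C9 and C7. The formyl group sits on the ring carbon next to C9, and a methylene group links that carbon to C7. The carbocycle of the reactant has six ring atoms.

Two bonds break, C7-C5 and C9-O3. C8-C9 rises to a double bond, C7-C2 rises to a double bond, and C2-C8 drops to a single bond. O3-C5 rises to a double bond in the carbon dioxide that leaves. The step drawn here, read from left to right, is a retro-Diels-Alder loss of carbon dioxide from the bicyclic adduct of a 2-pyrone and an alkene.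

The forecaster expected one concerted transition state and a path in one stage. It reasoned that the carbon-oxygen bond at C9 was the weaker of the two breaking bonds. The forecaster argued that positive character at C9 would spread over the allylic fragment beside it, and that the oxygen end would become carboxylate-like. The ester group on C8 was thought to blunt this help without reversing the preference. C9-O3 should therefore change before C7-C5. The forecaster inferred from a modest energy change that the transition state should be central, with both bonds stretched and the new double bonds partly formed. The forecaster reasoned that the electron-poor diene being formed would offer little extra help with the barrier.

The setting, unless another is named: electronic energy, B3LYP-D3(BJ)/def2-SVP, the gas phase, with a barrier measured from the minimum at the reactant end of the path. The charges are IAO charges and the bond orders are of Wiberg's kind, in the IAO basis.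

Take C7-C5 and C9-O3 on the climb: 1% into the stretch of the path in which the bonds change, the electronic energy at B3LYP-D3(BJ)/def2-SVP in the gas phase stands at 9.1 kcal/mol above the minimum at the reactant end of the path; C7-C5 is 1.54 Å long (bond order 0.91), C9-O3 is 1.58 Å long (0.84).

How many stages does the path have? The blind forecast that the path would run in one stage holds: the path runs in one stage.

Where does the transition state lie? The transition state comes at 51% of the stretch of the path in which the bonds change. The blind forecast that the transition state would be central holds: judged by how far the bond changes have come at the transition state, 54% on average (under 40% early, over 60% late), the transition state is central; the per cent of the stretch says where it lies on the way, which is another measure.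

How high is the barrier? The calculation puts it at a 39.4 kcal/mol barrier in electronic energy above the minimum at the reactant end of the path at ωB97M-V/def2-TZVP//B3LYP-D3(BJ)/def2-SVP in the gas phase. Beside it stands a 32.8 kcal/mol barrier in electronic energy above the minimum at the reactant end of the path at B3LYP-D3(BJ)/def2-SVP in the gas phase. The blind forecast of 30.0 kcal/mol for the barrier in electronic energy above the minimum at the reactant end of the path at B3LYP-D3(BJ)/def2-SVP in the gas phase was 2.8 kcal/mol too low.

Do C7-C5 and C9-O3 change together or one after the other? The blind forecast that C9-O3 would change before C7-C5 along the path holds: along the path C9-O3 changes before C7-C5. C9-O3 is half changed at 40% of the stretch of the path in which the bonds change, and C7-C5 is half changed at 57% of that stretch.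

Now C7-C5 and C9-O3 once more: 97% into the stretch of the path in which the bonds change, the electronic energy at B3LYP-D3(BJ)/def2-SVP in the gas phase stands at 12.3 kcal/mol above the minimum at the reactant end of the path; C7-C5 is 2.38 Å long (bond order 0.08), C9-O3 is 2.42 Å long (0.03).

The path goes on beyond the point at 97% of that stretch: the energy there is still 19.5 kcal/mol above the minimum at the product end of the path. The calculation gives a reaction energy that comes to -7.2 kcal/mol in electronic energy between the minima at the two ends of the path at B3LYP-D3(BJ)/def2-SVP in the gas phase.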